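What the forecaster could see were the structures, the bonds that change, the level, the medium and the question asked. It could see no number of the calculation. The reaction as drawn is `O=C1OCCc2c1cccc2/[CH:11]=[N:8]/c1ccc(F)cc1.O=[C:5]([C@@H]1CCC[N:10]1[C:7]1=[CH:2]COCC1)[OH:3]>>O=C1OCCc2c1cccc2[C@H:11]([NH:8]c1ccc(F)cc1)[C@@H:2]1COCC/[C:7]1=[N+:10]1/CCC[C@H]1[C:5](=O)[O-:3]`. As drawn, the step is an addition of a proline enamine to an imine. In the reactants C11 and N8 are joined by the double bond of the imine in the substrate, and C7 and C2 by the double bond of the pyranone proline enamine. H3 sits on O3 of the carboxylic acid. In the product C11-C2 is a new bond, the former H3 sits on N8, C11-N8 and C7-C2 have become single bonds, and N10 and C7 are joined by a double bond. The drawn product carries a positive charge on N10 and a negative charge on O3. Two bonds form, C11-C2 and N8-H3, and H3-O3 breaks.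

The forecaster reasoned that the acid would deliver H3 to N8 in the same step in which C2 attacked C11. It judged that a charge-separated structure would be very costly without the proton transfer. The forecaster thought the ring bearing the lactone would make C11 fairly electrophilic. It expected the ring oxygen of the pyran to lower the nucleophilicity of the enamine slightly. The forecaster argued that attraction between the acid and the imine and dispersion between the two partners would offset part of an intrinsic barrier. It concluded that a positive value should remain. For the proton, the forecaster pictured H3 near the middle between O3 and N8. It reasoned that a carboxylate would be a fair leaving base and that N8 would become strongly basic. It expected H3 to be shared by the two atoms and to stand closer to N8 than to O3.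

The neural network potential OrbMol v2 gave energies and geometries alike. All is gas phase and electronic energy, with the separated molecules as the zero, unless said otherwise. For the step as drawn, the calculation arrives at a 7.8 kcal/mol barrier. The blind forecast of 6.0 kcal/mol for the barrier turned out 1.8 kcal/mol too low. Only one starting conformer was followed.

The structure of the saddle point comes next. GFN2-xTB supplied the Wiberg bond orders. At the carbon-carbon contact, the saddle point shows C11-C2 measuring 2.40 Å at the transition state and C11-C2 with a bond order of 0.24. The product has C11-C2 measuring 1.58 Å at the product end of the path. Within the enamine unit, the saddle point has C7-C2 with a bond order of 1.42 at the transition state and N10-C7 with a bond order of 1.34. The imine unit there has C11-N8 with a bond order of 1.42, and the carboxyl group has O3-C5 with a bond order of 1.40.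

The proton remains to be placed. On the nitrogen side, the product has N8-H3 measuring 1.02 Å at the product end of the path. The saddle point has N8-H3 with a bond order of 0.78 at the transition state and N8-H3 measuring 1.06 Å at the transition state. The forecast of 1.24 Å for N8-H3 turned out 0.18 Å too long. On the oxygen side, the acid of the reactant has H3-O3 measuring 0.99 Å at the reactant end of the path. The saddle point has H3-O3 with a bond order of 0.10 at the transition state and H3-O3 measuring 1.60 Å at the transition state. Concerning the bond to oxygen, the forecast of 1.28 Å for H3-O3 turned out 0.32 Å too short. The potential's training target was ωB97M-V/def2-TZVPD, which it reproduces approximately. The energy of the saddle point was lowered by three tenths of a kcal/mol, a correction fitted to DFT on steps of this kind.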